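Look at the two molecules as drawn. The first is `C[C:8](C)=[CH:1][NH2:5]`. Its carbon C8 carries two methyl groups and is double-bonded to C1, and C1 carries the amino nitrogen N5, which bears H5. The second is `N[C:9]#[CH:6]`, a triple bond between C9 and C6, with an amino group on C9 and a lone hydrogen on C6. The product is `[H]/[N:5]=[CH:1]/[C:8](C)(C)/[CH:6]=[CH:9]/N`.

What has to happen? C8-C6 forms and H5-C9 forms, while N5-H5 breaks. The drawing also shows that N5-C1 rises to a double bond, that C8-C1 drops to a single bond, and that the triple bond C9-C6 is a double bond in the product. Count the atoms involved, C8, C1, N5, H5, C9 and C6, and you see that the reacting atoms form a ring of six at the transition state.

What would you say with the structures alone? A forecaster who saw no number reasoned that six atoms engaged in one cyclic array should pass through a single transition state. It reasoned that a path through a charged intermediate would be poorly accommodated, so the path should run in one stage. The forecaster thought that carbon-carbon bonding from the enamine carbon would be the natural leading motion, and it expected the hydrogen transfer to trail until imine character develops. The forecaster judged the step to release only a small amount of energy, so it expected the transition state near the middle of the path. For the barrier it guessed a value typical of thermal reactions of this kind on an alkyne.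

Now walk along the path. Two conventions come ahead of any number: the level is B3LYP-D3(BJ)/def2-SVP in the gas phase and the energies are given in electronic energy, unless something else is named; a barrier is counted from the complex of the two partners, and bond orders are Wiberg bond orders in the IAO basis.

How high is the top? The path passes over a barrier of 24.2 kcal/mol in electronic energy above the complex of the two partners at B3LYP-D3(BJ)/def2-SVP in the gas phase. On the same geometries the second level has a barrier of 30.2 kcal/mol in electronic energy above the complex of the two partners at ωB97M-V/def2-TZVP//B3LYP-D3(BJ)/def2-SVP in the gas phase. For the height, the blind forecast of 30.0 kcal/mol for the barrier in electronic energy above the complex of the two partners at B3LYP-D3(BJ)/def2-SVP in the gas phase lies 5.8 kcal/mol over the calculated value.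

Where on the path does that top lie? The transition state lies at 37% of the stretch of the path in which the bonds change. The blind forecast that the transition state would be central does not hold: judged by how far the bond changes have come, the transition state is early.

Step past the top and keep your eye on H5, which sits between N5 and C9, and on the gap between C8 and C6: at 49% of the stretch of the path in which the bonds change the electronic energy at B3LYP-D3(BJ)/def2-SVP in the gas phase is 20.5 kcal/mol above the complex of the two partners, with H5-C9 at 1.49 Å (bond order 0.42), C8-C6 at 1.98 Å (0.59), N5-H5 at 1.25 Å (0.49).

Do the bonds change one by one? C8-C6 reaches half of its change at 43% of the stretch of the path in which the bonds change, and H5-C9 reaches half of its change at 51% of that stretch. As to the sequence, the blind forecast that C8-C6 would change before H5-C9 along the path has the numbers leaning its way: they put C8-C6 ahead, though not by enough on every measure for a firm call.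

And how many stages does the path have? The forecast that the path would run in one stage holds: the path has a single stage.

Go on to the product end and look at the same three bonds once again, asking where H5 has settled and what the carbon-carbon distance has become: at 99% of the stretch of the path in which the bonds change the electronic energy at B3LYP-D3(BJ)/def2-SVP in the gas phase is 27.1 kcal/mol below the complex of the two partners, with H5-C9 at 1.09 Å (bond order 0.88), C8-C6 at 1.58 Å (0.94), N5-H5 at 1.89 Å (0.05). At this level, counted from the complex, the step releases more energy than the small amount the forecaster expected.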